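Question: for the step `C[C@@](O)(CSc1cccc([S@OH6](F)(F)(F)(F)F)c1)C(=O)N[c:4]1cc(C(F)(F)F)c([N+](=O)[O-])[cH:6][cH:1]1.[CH3:8]>>C[C@@](O)(CSc1cccc([S@OH6](F)(F)(F)(F)F)c1)C(=O)N[C:4]1=CC(C(F)(F)F)=C([N+](=O)[O-])[CH:6][C@@H:1]1[CH3:8]`, how high is the barrier and how long is C1-C8 at the transition state?

Seeing the structures, the forecaster thought that a small, reactive methyl radical should add readily to C1. The change drawn is an addition of a small carbon radical to a ring carbon of a six-membered aromatic ring. The forecaster reasoned that addition at C1 would leave the unpaired electron on C4, C6 and the ring carbon para to C1. It expected the amide nitrogen on C4 to stabilize that spin through its lone pair. The trifluoromethyl group was thought to give some polar help. The forecaster reasoned that the nitro group would draw electron density from the whole ring and that the slightly nucleophilic methyl radical should then meet a slightly reduced barrier. It judged that these effects should bring the barrier below that of addition to plain benzene. The forecaster expected an early transition state because it assumed an exothermic addition. It pictured C1 as only beginning to pyramidalize there. It expected the forming bond at that point to be slightly longer than for an unactivated ring.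

Gas-phase electronic energy is meant, measured from the separate molecules. OrbMol v2 (a neural network potential) produced structures and energies.

The calculation yields a barrier of 7.0 kcal/mol; the blind forecast of 6.0 kcal/mol for the barrier lay 1.0 kcal/mol too low. The step as drawn comes with a -19.1 kcal/mol reaction energy between the separate, relaxed molecules of the two sides. One initial conformer lies behind the barrier.

Now the geometry. The drawn product has C1 bonded to C8, and its ring keeps all six carbons. The two ring bonds at C1 show C1-C6 at 1.38 Å at the path's start and a C4-C1 distance of 1.39 Å in the path's first minimum. Next come a C1-C6 distance of 1.41 Å at the saddle and a C4-C1 distance of 1.42 Å at the saddle. Then the ring has C1-C6 measuring 1.49 Å at the path's product end and a C4-C1 distance of 1.51 Å at the product end. The bond to the methyl carbon shows C1-C8 of length 1.54 Å at the path's end. What remains is its length at the transition state. The optimised structure shows a C1-C8 length of 2.20 Å in the transition structure; the guess of 2.32 Å for C1-C8 lay 0.12 Å too long. The potential approximates ωB97M-V in def2-TZVPD. The energy of the separated reactants was raised by four tenths of a kcal/mol, a correction fitted to DFT on related steps.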